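On seeing the structures, the forecaster thought of a closed relay in which dihydrogen is split across the enol and the aldehyde of one chain. What does the drawing itself commit to? In `C([CH:3]=[O:4])/[CH:1]=[CH:10]\[OH:9].[H][H]>>C([CH2:3][OH:4])[CH2:1][CH:10]=[O:9]` C1-Ha forms, C3-Hb forms and O4-H9 forms, while Hb-Ha breaks and O9-H9 breaks. The reacting atoms make a ring of eight. To fix the names, partner A is `[H][H]`, which bears Hb and Ha, and partner B is `[O:4]=[CH:3]C/[CH:1]=[CH:10]\[OH:9]`, which bears C1, C3, O4, H9, O9 and C10.

What would have to be known to guess the height of the barrier? The forecaster reasoned that the bond within dihydrogen would have to give way before the new bonds from carbon to hydrogen could pay anything back. It reasoned that the carbon chain would have to bring C1 and C3 within reach of the two hydrogen atoms. The forecaster argued that the enol hydroxyl group should help by pushing electron density toward C1 and by handing its proton to O4, so that the splitting would be polarised. On balance it expected that help to ease the cost and the loss of conjugation in a wide ring to keep a hurdle in place.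

Where on the path would the saddle point lie? The forecaster judged that release of energy should pull it toward the reactants, while it held that the stretch needed in dihydrogen would push it back, and its guess was central. The forecaster pictured C1-Ha as partly made there, and it thought the proton relay to O4 would run further along.

Now the geometry. At the saddle point the calculation gives 1.64 Å for C1-Ha and 1.66 Å for C3-Hb and 1.12 Å for O4-H9 and 0.93 Å for Hb-Ha and 1.34 Å for O9-H9 at the transition state. How far has each bond come? A convention is needed here: charges are IAO charges and bond orders are Wiberg bond orders in the IAO basis, at B3LYP-D3(BJ)/def2-SVP. For the two hydrogen atoms arriving at carbon, C1-Ha has made 31% of its change in bond order at the transition state, and C3-Hb has made 32% of its change in bond order. For the proton, O4-H9 has made 60% of its change in bond order, and O9-H9 has made 61% of its change in bond order. Over the whole ring, the several forming and breaking bonds have made 46% of their change in bond order on average. As for the course of the path, the path runs in one stage.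

How high is the climb? The convention for energies: barriers are counted from the separated molecules; unless something else is named they are given in electronic energy, in the gas phase, at ωB97M-V/def2-TZVP//B3LYP-D3(BJ)/def2-SVP. The calculation gives a 42.9 kcal/mol barrier in electronic energy above the separated molecules at ωB97M-V/def2-TZVP//B3LYP-D3(BJ)/def2-SVP in the gas phase. Which partner pays for reaching the saddle point geometry? According to the calculation, the 8.0 kcal/mol of electronic energy to distort partner A, the 34.2 kcal/mol of electronic energy to distort partner B and the electronic interaction energy of -6.6 kcal/mol between them add up to the barrier of 35.6 kcal/mol in electronic energy above the separated molecules at B3LYP-D3(BJ)/def2-SVP in the gas phase.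

That leaves the guesses, one at a time. On the height: the blind forecast of 38.0 kcal/mol for the barrier in electronic energy above the separated molecules at ωB97M-V/def2-TZVP//B3LYP-D3(BJ)/def2-SVP in the gas phase came out 4.9 kcal/mol too low. On the place of the saddle point: the blind forecast that the transition state would be central holds: this is a central transition state. On the bond from carbon to hydrogen: the blind forecast of 1.55 Å for C1-Ha at the transition state came out 0.09 Å too short, which counts as a hit. On the proton: the forecast of 1.25 Å for O4-H9 came out 0.13 Å too long, which counts as a hit.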